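In `C[c:9]1[cH:4][cH:3]c(=O)o[cH:7]1.CS[C:5]#[C:2]C>>CS[C:5]1=[C:2](C)[C@H:7]2OC(=O)[C@@H:3]1[CH:4]=[C:9]2C` the bonds to be made are C3-C5 and C7-C2, and no bond has to be broken. The step drawn here, read from left to right, is a Diels-Alder reaction of a 2-pyrone with an alkyne. The pyrone `C[c:9]1[cH:4][cH:3]c(=O)o[cH:7]1` is a six-membered ring of five carbons and one oxygen, with a carbonyl group on the ring carbon next to that oxygen and a methyl group on C9. C3 bears a hydrogen and is joined to the carbonyl carbon; C7 bears a hydrogen and is joined to the ring oxygen. The alkyne `C[C:2]#[C:5]SC` has a triple bond between C5 and C2, with a methylthio group on C5 and a methyl group on C2. The new bonds tie the sulfur-bearing C5 to C3 and the methyl-bearing C2 to C7. The product `CS[C:5]1=[C:2](C)[C@H:7]2OC(=O)[C@@H:3]1[CH:4]=[C:9]2C` is a bridged bicyclic lactone with C3 and C7 as its bridgeheads, each a stereocentre. Three bridges link them: C5 and C2, now joined by a double bond; C4 and C9; and the ester group. C3-C4 drops to a single bond, C9-C7 drops to a single bond, and C4-C9 rises to a double bond. By reaction energy is meant the difference between the separate, relaxed molecules of the two sides; electronic energies in the gas phase are used throughout; the geometries come from B3LYP-D3(BJ)/def2-SVP and stay the same at both levels. This step's reaction energy is -34.9 kcal/mol at M06-2X/def2-TZVP and -40.7 kcal/mol at ωB97M-V/def2-TZVP: a shift of -5.8 kcal/mol. For this class (389 counted steps), the median shift is -4.9 kcal/mol and eight of ten fall between -5.9 kcal/mol and -4.3 kcal/mol; among those counted, this step lies inside that span. For a further step of this class, the estimate of the reaction energy at ωB97M-V/def2-TZVP is the value at M06-2X/def2-TZVP less 4.9 kcal/mol, with a margin of 1.0 kcal/mol, as far as that span reaches from the median; it is the shift's spread that the margin measures: how near either level comes to the true value is another matter. For this step the rule yields -34.9 kcal/mol less 4.9 kcal/mol, that is -39.8 kcal/mol, against -40.7 kcal/mol at ωB97M-V/def2-TZVP, a gap of 0.9 kcal/mol, inside the margin.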